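In `C[C@@H](C=O)[c:7]1[n:1][s:3][c:4](=O)[o:5]1`, C7 carries a side chain through a carbon that bears a hydrogen, a methyl group and a formyl group, and the drawing specifies the configuration at that carbon. The other side of the arrow holds `C[C@@H](C=O)[C:7]#[N+:1][S-:3]` and `O=[C:4]=[O:5]`. The step drawn here, read from left to right, is a loss of carbon dioxide from a 1,3,4-oxathiazol-2-one to a nitrile sulfide. The reactant has a five-membered ring that runs C7, N1, S3, C4, O5 and back to C7. This ring holds three heteroatoms, N1, S3 and O5, with C7 and C4 as its two carbons. C4 is bonded to S3 and O5 and carries an exocyclic carbonyl oxygen. N1 and S3 carry no substituent outside the ring. Two bonds break: C7-O5 and S3-C4. No bond on the product side joins a pair of atoms that was unbonded in the reactant. In the open-chain nitrile sulfide, a triple bond is drawn for C7-N1, N1 carries a formal positive charge, and the terminal atom S3 carries a formal negative charge. This product is neutral overall, with its two formal charges on adjacent atoms. Carbon dioxide consists of C4, O5 and the exocyclic oxygen, and C4 is doubly bonded to each of the two oxygens. The geometries come from B3LYP-D3(BJ)/def2-SVP and stay the same at both levels; by reaction energy is meant the difference between the separate, relaxed molecules of the two sides; all energies are electronic energies in the gas phase. This step's reaction energy reads 16.2 kcal/mol at B3LYP-D3(BJ)/def2-SVP and 22.7 kcal/mol at ωB97M-V/def2-TZVP; the shift is +6.5 kcal/mol. For this class (261 counted steps), the shift has a median of +7.5 kcal/mol, eight of ten from +6.1 kcal/mol to +9.0 kcal/mol; among those counted, this step lies inside that span. With a further step of this class in hand, the reaction energy at ωB97M-V/def2-TZVP is estimated as the one at B3LYP-D3(BJ)/def2-SVP plus 7.5 kcal/mol; 1.5 kcal/mol is the margin, as far as that span reaches from the median; it is the shift's spread that the margin measures: how near either level comes to the true value is another matter. This step by the rule: 16.2 kcal/mol plus 7.5 kcal/mol comes to 23.7 kcal/mol, against 22.7 kcal/mol at ωB97M-V/def2-TZVP; the difference, 1.0 kcal/mol, is inside the margin.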